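Which bonds have to be made and which broken in `C/[N+:4]([CH2-:6])=[CH:7]\[C:3](C)=O.CC(C)[C:2]#[CH:5]>>CC(C)[C:2]1=[CH:5][C@@H:7]([C:3](C)=O)[N:4](C)[CH2:6]1`?

As drawn, from left to right, this step is a 1,3-dipolar cycloaddition of an azomethine ylide to an alkyne. Two bonds form, C7-C5 and C6-C2, and no bond breaks.

What does the ylide bring to those bonds? It offers a chain of three atoms: C6, N4 and C7. C6 is a methylene end with the formal negative charge. N4 carries the formal positive charge and a methyl group, and it is double-bonded to C7. C7 bears one hydrogen and the acetyl group, whose carbonyl carbon is C3.

What does the alkyne bring? It is a terminal alkyne: C5 bears one hydrogen, C2 bears the isopropyl group, and C5-C2 is drawn as a triple bond.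

What is new in the product? A five-membered ring runs through C2, C5, C7, N4 and C6. C5-C2 is now drawn as a double bond, and the link between N4 and C7 is drawn single. The product carries no formal charges, and C7 is now a stereocentre.

On geometries from B3LYP-D3(BJ)/def2-SVP throughout: electronic energies in the gas phase, with barriers from the separated molecules. This step's barrier reads 11.2 kcal/mol at B3LYP/def2-SVP and 2.9 kcal/mol at B3LYP-D3(BJ)/def2-SVP, a move by -8.3 kcal/mol. In its class 209 steps are computed alike, median move -8.3 kcal/mol; eight of ten are found in the span from -10.0 kcal/mol to -6.9 kcal/mol: this step lies inside that span. The class's median added to the barrier at B3LYP/def2-SVP estimates the barrier at B3LYP-D3(BJ)/def2-SVP for a next step computed alike, 1.7 kcal/mol being the allowance: eight of ten or more of the counted steps lay inside. For this step the sum of 11.2 kcal/mol and the median is 2.9 kcal/mol; the barrier at B3LYP-D3(BJ)/def2-SVP is 2.9 kcal/mol, 0.0 kcal/mol away, within the allowance; without the median the distance is 8.3 kcal/mol. This step belongs to the 209 steps counted.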